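`c1cc(/[C:7](=[CH:2]\COC[CH:3]=[CH2:1])[CH:4]=[CH2:8])ccn1`

A pyridine ring, bonded through the carbon para to its nitrogen, sits on C7 in the labelled reaction `c1cc(/[C:7](=[CH:2]\COC[CH:3]=[CH2:1])[CH:4]=[CH2:8])ccn1>>c1cc([C:7]2=[CH:4][CH2:8][CH2:1][C@H:3]3COC[C@@H:2]32)ccn1`. As drawn, from left to right, this step is an intramolecular Diels-Alder reaction. The reactant `[CH2:1]=[CH:3]COC/[CH:2]=[C:7](/[CH:4]=[CH2:8])c1ccncc1` is one open-chain molecule. Its conjugated diene runs C8, C4, C7, C2, with double bonds C4-C8 and C2-C7, and C7 is the inner diene carbon that bears the pyridine ring. C8 is a methylene end, and C4 carries one hydrogen. C2, at the other end of the diene, carries one hydrogen and a methylene group, which is bonded through an ether oxygen to another methylene group and from there to C3. This chain of three atoms links the diene to the alkene C3-C1, in which C3 carries one hydrogen and C1 is a methylene end. The product `[CH:4]1=[C:7](c2ccncc2)[C@H:2]2COC[C@@H:3]2[CH2:1][CH2:8]1` is a bicyclic molecule: a six-membered carbocycle fused to a five-membered ring that contains the oxygen. The two rings share the bond between C2 and C3. On the product side, C2-C3 forms and C8-C1 forms. C2-C7 drops to a single bond, C4-C8 drops to a single bond, C3-C1 drops to a single bond, and C7-C4 rises to a double bond. C2 and C3 are drawn as stereocentres, each with one hydrogen, and C8 and C1 are ring methylene groups. By reaction energy is meant the difference between the reactant and the product, each at its lowest located minimum; the comparison is of electronic energies in the gas phase; one set of geometries, optimised at B3LYP-D3(BJ)/def2-SVP, serves both levels. At B3LYP-D3(BJ)/def2-SVP this step's reaction energy is -36.1 kcal/mol; at B3LYP-D3(BJ)/def2-TZVP it is -30.4 kcal/mol; that is a shift of +5.7 kcal/mol. Among the 360 steps counted for this class, the median shift is +6.1 kcal/mol, with eight of ten between +5.0 kcal/mol and +7.9 kcal/mol; this step is among those counted and lies inside that span. As to a further step of the class, the class's rule gives that step's reaction energy at B3LYP-D3(BJ)/def2-TZVP as the one at B3LYP-D3(BJ)/def2-SVP plus 6.1 kcal/mol, with a margin of 1.8 kcal/mol (how far that span reaches from its median); that margin is on the change of level alone. For this step the rule yields -36.1 kcal/mol plus 6.1 kcal/mol, that is -30.0 kcal/mol; at B3LYP-D3(BJ)/def2-TZVP the calculation gives -30.4 kcal/mol, 0.4 kcal/mol away, inside the margin.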